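`CN(C)C(=O)C[CH2:3][C:7](=O)[N:1]=[N+:5]=[N-:4]>>CN(C)C(=O)C[CH2:3][N:1]=[C:7]=O.[N:5]#[N:4]`

`O=[C:7]([N:1]=[N+:5]=[N-:4])[CH2:3]COc1ccccc1>>[N:4]#[N:5].O=[C:7]=[N:1][CH2:3]COc1ccccc1`

Taken from left to right as drawn, each of the two reactions is a Curtius rearrangement.

In both reactions the working end is the same: a methylene carbon, C3, is bonded to the carbonyl carbon C7, and C7 carries an azide chain running N1, N5, N4. The left-hand side of the dimethylcarbamoyl member and of the phenoxy member is that one molecule. The right-hand side of each holds two molecules: an isocyanate, with N1 between C3 and C7, and a dinitrogen molecule made of N5 and N4. Reading across, C3-N1 forms as a new bond. C3-C7 and N1-N5 break. C7-N1 rises to a double bond, and N5-N4 is a triple bond on the right-hand side.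

The two members differ in one group. The dimethylcarbamoyl member has a dimethylcarbamoyl group, bonded through its carbonyl carbon to the unlabelled methylene carbon next to C3. The phenoxy member has a phenoxy group, bonded through its oxygen to that same methylene carbon. The group stands neither on an atom whose bonds change nor next to one: a single carbon separates it from C3, on the left-hand side and on the right-hand side alike.

Only the level changes; the reaction energies stay electronic and in the gas phase; a difference of 1.0 kcal/mol or less is too close to call; above that, the lower reaction energy is the more negative or less positive one; the structures of reactants and products were optimised once, at B3LYP-D3(BJ)/def2-SVP, and both levels use them; for both members the reaction energy is taken between the separate, relaxed molecules of the two sides, right-hand side less left-hand side.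

Taken at M06-2X/def2-TZVP, the reaction energy is -51.3 kcal/mol in the dimethylcarbamoyl member's case and -54.2 kcal/mol in the phenoxy member's; the two differ by 2.9 kcal/mol, with the phenoxy member the lower.

For the reaction energy at ωB97M-V/def2-TZVP the calculation returns -51.5 kcal/mol for the dimethylcarbamoyl member and -54.4 kcal/mol for the phenoxy member; the two differ by 2.9 kcal/mol, with the phenoxy member the lower.

Run the phenoxy member's reaction forwards and the dimethylcarbamoyl member's backwards, on paper: the energy of that exchange is the phenoxy member's reaction energy less the dimethylcarbamoyl member's.

On going from M06-2X/def2-TZVP to ωB97M-V/def2-TZVP the reaction energy of the dimethylcarbamoyl member shifts by -0.2 kcal/mol, the one of the phenoxy member by -0.2 kcal/mol; the difference is -2.9 kcal/mol both times: unchanged to the tenth.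

Within the class (297 counted pairs from 203 reactions), the median shift of a reaction energy is 0.2 kcal/mol in size, the median change of a difference 0.1 kcal/mol; eight in ten differences change by 0.3 kcal/mol or less; of 143 pairs with a lower member at M06-2X/def2-TZVP, that member is still the lower at ωB97M-V/def2-TZVP in 138, the other one in none, and the call is too close in 5; the pairs counted for the class include this pair.

In the case of one more pair from this class, estimate the difference at ωB97M-V/def2-TZVP by the one at M06-2X/def2-TZVP; eight times out of ten the two lie within 0.3 kcal/mol; in 138 of the 143 ranked pairs the lower member stays the same; for a single reaction energy the median shift is 0.2 kcal/mol: at least twice a difference's 0.1 kcal/mol; what is measured is the change of level, not the error of either level.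

The rule holds exactly here: the difference is the same to the tenth at both settings; and the phenoxy member keeps the lower reaction energy from M06-2X/def2-TZVP to ωB97M-V/def2-TZVP.

How often such an estimate holds was counted on some computed cases of the class; for further cases it may hold less often.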